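How high is the barrier here? I turn to the drawing: `[Pd+:4](<-[OH:3][B-:2](O)([c:6]1cccs1)O)(<-[P:5](C1CCCCC1)(C1CCCCC1)C1CCCCC1)[c:1]1[n+]([O-])cc(C(Nc2ccc(C(C)(C)C)cc2)=O)cc1>>[Pd:4]([c:1]1ccc(C(Nc2ccc(C(C)(C)C)cc2)=O)c[n+]1[O-])(<-[OH:3][B:2](O)O)(<-[P:5](C1CCCCC1)(C1CCCCC1)C1CCCCC1)[c:6]1sccc1`. What happens here is a transmetalation from a bound boronate. Pd4 carries a pyridine oxide ring at C1, and that ring holds an aryl amide. The phosphine is tricyclohexylphosphine, bound through P5. O3 links Pd4 to B2. B2 holds its oxygens and the thienyl ring at C6. As drawn, the metal has a formal plus charge and B2 a formal minus. The drawing leaves it out, but C6 bridges B2 and Pd4 from the start. The bond Pd4-C6 is completed, and C6-B2 is lost. At the end B2 is neutral and O3 still sits on Pd4. I need a source for the numbers. OrbMol v2 (a neural network potential) gave structures and energies.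

The forecaster saw only the drawing and read the start as a preorganised contact ion pair, with C6 already leaning into the vacant site opposite P5 and much of the approach already paid for. It judged that the anionic boron and the electron-rich thienyl group made C6 strongly nucleophilic, and that the electron-poor oxide ring made the metal still more eager. It pictured O3 staying on palladium and forming a ring of palladium, oxygen, boron and carbon at the transition state, and it took this as help toward a low barrier. Some cost remained, it reasoned, as C6 had to rehybridise and the site opposite the strongly donating phosphine held a carbon weakly. It placed the saddle point early to middle, with the forming bond fairly advanced and the breaking bond clearly stretched. It also saw the charge separation collapse into a neutral diorganopalladium complex with boric acid held weakly through O3, and it counted that neutralisation and the oxygen conjugation at boron as a strong drive toward a clear exotherm.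

I take the geometry first. At the transition state C6 stands opposite P5, and O3 opposite C1. Pd4-C6 passes from 2.33 Å at the start to 2.13 Å at the saddle point and to 2.03 Å at the end. On the forming bond at the saddle point the forecaster named 2.20 Å, which is 0.07 Å too long. Now the other half of the exchange. At the start C6-B2 is 1.64 Å, at the saddle point 1.98 Å. For the breaking bond at the saddle point the guess was 1.90 Å, 0.08 Å too short. I turn to what stays on the metal. At the start Pd4-O3 is 2.12 Å, at the saddle point 2.14 Å. At the transition state Pd4-P5 reads 2.32 Å; it is 2.28 Å at the start and 2.38 Å at the end. The angle C1-Pd4-C6 passes from 101° at the start to 90° at the saddle point and to 83° at the end. The boron end completes the picture. The total of the angles between the oxygens at B2 moves from 332° through 341° in the transition structure to 360°.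

Now I turn to the energies. Counting starts at the first minimum, with gas-phase electronic energy, where nothing else is named. I find a barrier of 9.8 kcal/mol in electronic energy. The path was followed from a single initial conformer. The guess of 9.0 kcal/mol for the barrier in electronic energy ended up 0.8 kcal/mol too low. I also write down 9.0 kcal/mol as the free energy of activation at 298 K (Grimme's treatment of low modes). Then I compare the two ends. Counted from the start, the final form is 5.6 kcal/mol lower in electronic energy. The forecast of -20.0 kcal/mol for end minus start in electronic energy came out 14.4 kcal/mol too low. I note 15.4 kcal/mol in electronic energy for the reverse step. In free energy at 298 K the end lies at -6.3 kcal/mol against the start. I add a note on the method. The potential approximates ωB97M-V with def2-TZVPD. I add the frame of this step as well. Just this step of the cycle was calculated.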